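In `C[N+:9](=[NH:3])[NH-:4].[CH:2]#[CH:8]>>C[N:9]1[NH:3][CH:2]=[CH:8][NH:4]1`, what has to be made and what has to give way among N3-C2, N4-C8, N3-N9 and C2-C8?

The step drawn here, read from left to right, is a 1,3-dipolar cycloaddition of an azimine to an alkyne.

Two bonds form: N3-C2 and N4-C8. N3-N9 drops to a single bond. C2-C8, triple in the alkyne, is a double bond in the product. No bond breaks outright.

What are the two molecules on the left? The azimine is a chain of three nitrogens, N3, N9 and N4. N9, in the middle, bears a methyl group and the positive charge; N4 bears the negative charge; N3 and N4 each carry one hydrogen. The alkyne is acetylene, with one hydrogen on C2 and one on C8.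

What stands on the right? One molecule with no formal charge: a five-membered ring running N9, N3, C2, C8, N4 and back to N9.

The energies are electronic, in the gas phase; the geometries come from B3LYP-D3(BJ)/def2-SVP and stay the same at both levels; reaction energies are differences between the separate, relaxed molecules of the two sides.

From M06-2X/def2-TZVP to ωB97M-V/def2-TZVP this step's reaction energy goes from -50.2 kcal/mol to -51.2 kcal/mol: a shift of -1.0 kcal/mol.

For this class (413 counted steps), the median shift is -2.8 kcal/mol and eight of ten fall between -3.7 kcal/mol and -1.8 kcal/mol; this step is among those counted and lies over that span.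

For a further step in this class, the class's rule gives its reaction energy at ωB97M-V/def2-TZVP as the one at M06-2X/def2-TZVP less 2.8 kcal/mol, allowing 1.0 kcal/mol, that span's farthest reach from its median; what the margin covers is the shift's spread among the counted steps, not the error of either level.

Worked on this step, -50.2 kcal/mol less 2.8 kcal/mol makes -53.0 kcal/mol; at ωB97M-V/def2-TZVP the calculation gives -51.2 kcal/mol, 1.8 kcal/mol away, outside the margin.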